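A: The step as drawn is `CC(C)C[C@H:9]1[CH:3]=[CH:5][CH:6]=[CH:1]1>>CC(C)C[C:9]1=[CH:3][CH:5]=[CH:6][CH2:1]1`. Take the groups on the left-hand side: C9 carries the isobutyl group and H9, and all four of its bonds are single.

B: And the neighbours of C9?

A: C3 and C1 flank it in a ring of five carbons. Each of them bears one hydrogen and is the end of a double bond: C3-C5 on one side, C6-C1 on the other. C5-C6 is the single bond between those two, so the ring holds a diene with C9 closing it.

B: Now the right-hand side. Where does H9 stand there?

A: On C1, next to the hydrogen that C1 already had, so C1 is now the methylene carbon of the ring. C9 still bears the isobutyl group and has no hydrogen left.

B: So one hydrogen passes to the neighbouring ring carbon. Which bonds does that touch?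

A: At the hydrogen, H9-C9 breaks and H9-C1 forms. Around the ring, C9-C3 rises to a double bond and C5-C6 rises to a double bond. C3-C5 drops to a single bond, and so does C6-C1.

B: Is the ring itself opened anywhere?

A: The ring has five carbons on both sides of the arrow, and each ring carbon has the same two ring neighbours. The right-hand structure is again a diene, now with C1 closing it.

B: Does the isobutyl group take part in the bond changes?

A: Its carbons are attached to C9 on both sides, and its link to C9 stays a single bond as drawn. The whole change lies in the ring and in H9.

B: What does this hydrogen shift cost, then?

A: Each number in a solvent rests on single points at the gas-phase geometries, in electronic energy at B3LYP-D3(BJ)/def2-SVP, and is set against the gas phase; the barrier is counted from the minimum at the reactant end of the path; up to 0.5 kcal/mol counts as about the same.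

B: And for H9 passing from C9 to C1?

A: The calculation gives this shift a barrier of 22.9 kcal/mol in the gas phase.

B: In acetonitrile the conductor-like model lowers the barrier by 1.0 kcal/mol and SMD lowers it by 1.6 kcal/mol.

A: In toluene the conductor-like model lowers the barrier by 0.5 kcal/mol and SMD lowers it by 0.9 kcal/mol: the first counts as about the same as in the gas phase.

B: In the conductor-like model the barrier comes out about the same in acetonitrile and in toluene: 0.5 kcal/mol apart.

A: The charges are IAO charges.

B: The named atoms as drawn are H9 and the ring carbons C9, C3, C5, C6 and C1, and the bonds changing at them are H9-C9, H9-C1, C9-C3, C5-C6, C3-C5 and C6-C1.

A: At the transition state the named atoms bear 0.20 e more charge, signs aside, than at the reactant end of the path.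

B: Take 100 steps computed alike whose named atoms bear over 0.10 e more charge, signs aside, at the transition state: acetonitrile in the conductor-like model lowers the barrier in 71 of them, leaves it about the same in 20 and raises it in 9; this step is among the 71 with the lower barrier; in SMD acetonitrile lowers this step's barrier.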